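`Br[C:2]([CH:3]=[CH2:1])=[CH2:5].COC[C:9](C)=[S:6]`

If the methoxymethyl group on C9 gives way to a cyclopropyl group, what happens to this cycloaddition?

Let us start with what stays the same. Both reactions use the same diene, `[CH2:1]=[CH:3][C:2](=[CH2:5])Br`, with its bromine on C2, and both partners have a carbon-sulfur double bond between C9 and S6, with a methyl group on C9. Drawn out, the first reaction is `Br[C:2]([CH:3]=[CH2:1])=[CH2:5].COC[C:9](C)=[S:6]>>COC[C@:9]1(C)[CH2:1][CH:3]=[C:2](Br)[CH2:5][S:6]1` and the second is `Br[C:2]([CH:3]=[CH2:1])=[CH2:5].C[C:9](C1CC1)=[S:6]>>C[C@@:9]1(C2CC2)[CH2:1][CH:3]=[C:2](Br)[CH2:5][S:6]1`. In each of them C1-C9 forms and C5-S6 forms, and a six-membered ring closes. C3-C2 rises to a double bond, while C1-C3, C2-C5 and C9-S6 each drop to a single bond.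

Now for what differs. The second group on C9 is methoxymethyl in one member and cyclopropyl in the other. The change therefore sits directly on an atom that gains a bond, and that atom is also bonded to the sulfur. Three questions are open. How high is the barrier in each member? How do the two new bonds stand at each transition state? Where does each reaction end?

Take the barrier. Throughout, unless the sentence names something else, read every energy as electronic energy at ωB97M-V/def2-TZVP on geometries from B3LYP-D3(BJ)/def2-SVP in the gas phase and every barrier as measured from the separated molecules. For this pair, going from the methoxymethyl member to the cyclopropyl member raises the barrier in electronic energy above the separated molecules at ωB97M-V/def2-TZVP//B3LYP-D3(BJ)/def2-SVP in the gas phase by 3.4 kcal/mol, from 12.4 kcal/mol to 15.8 kcal/mol.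

Next come the transition states. In each member the reacting atoms form a ring of six atoms. The methoxymethyl transition state is exo with regard to the methoxymethyl group, and the cyclopropyl transition state is exo with regard to the cyclopropyl group.

Before we ask how far each bond has come, one convention: the bond orders are of Wiberg's kind, in the IAO basis, at B3LYP-D3(BJ)/def2-SVP. Start with C1-C9, the bond at the carbon that carries the change, and hold it against C5-S6. C1-C9 and C5-S6 are about equally far along at the transition state of the methoxymethyl member, and C5-S6 and C1-C9 are about equally far along at the transition state of the cyclopropyl member. Setting the two members side by side, the two members are about the same in the mean share of their change in bond order that the two forming bonds have made, the share of its change in bond order that C1-C9 has made, the share of its change in bond order that C5-S6 has made and the synchronicity, all at the transition state.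

And where on the path do these saddle points stand? In the calculation, the transition state is early in both members.

Then look at the far end of the path, the ring itself. For the two products, the reaction energy in electronic energy between the separate, relaxed molecules of the two sides at ωB97M-V/def2-TZVP//B3LYP-D3(BJ)/def2-SVP in the gas phase for the methoxymethyl member, -43.8 kcal/mol, is lower than that for the cyclopropyl member, -36.7 kcal/mol.

One last look at the two barriers, on the geometries' own footing: the barrier in electronic energy above the separated molecules at B3LYP-D3(BJ)/def2-SVP in the gas phase for the methoxymethyl member, 5.4 kcal/mol, is lower than that for the cyclopropyl member, 9.4 kcal/mol.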